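In `CC(C)[C:4](/[CH:1]=[N:2]/C)=[C:6](\C)[CH3:7]>>CC(C)/[C:4](=[CH:1]/[NH:2]C)[C:6](C)=[CH2:7]`, the imine nitrogen N2 carries a methyl group, and its partner C1 carries one hydrogen. C1 is joined directly to C4, an alkene carbon that bears an isopropyl group and stands in a double bond to C6. C6 bears two methyl groups. One of them is C7, a methyl carbon with three hydrogens, and H7 is the one of these that moves. N2, C1, C4, C6 and C7 make an unbroken chain of five atoms, with double bonds at C1-N2 and C6-C4, and the two ends of this chain are the atoms that trade the hydrogen.

In this step H7 leaves C7, so H7-C7 breaks, and it lands on N2, where H7-N2 forms. Along the chain, C7-C6 rises to a double bond, C6-C4 drops to a single bond, C4-C1 rises to a double bond, and C1-N2 drops to a single bond. The product has an amine nitrogen at N2, bearing H7 beside its methyl group, and a methylene end at C7.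

A card (the numbers of one class's reactions, counted together) of this reaction's class rests on 38 reactions that we have computed ourselves; each is, as drawn, a [1,5] sigmatropic shift of hydrogen from a methyl group, cis to the imine carbon and facing the lone pair of nitrogen, to the nitrogen of a 1-azadiene, giving a dienamine; they all start from an aldimine of 3-methylbut-2-enal with a carbon group on nitrogen or an N-methyl aldimine of a 2-substituted 3-methylbut-2-enal. All energies here are electronic, at ωB97M-V/def2-TZVP//B3LYP-D3(BJ)/def2-SVP in the gas phase, and a barrier is measured from the minimum at the reactant end of the path. The card's median barrier is 28.9 kcal/mol, and eight of ten of its barriers lie between 28.1 kcal/mol and 29.5 kcal/mol. The card's test on itself: each member is left out in turn and given the median of the others; the mean absolute error is 0.5 kcal/mol, and 100% of the estimates lie within two kcal/mol. The estimate for this reaction is 29.0 kcal/mol: the median of the members beside it. 27.9 kcal/mol is the barrier from this reaction's own calculation. Of the card's barriers eight in ten fill a range, and this one lies under its lower end. Estimate and calculation lie 1.1 kcal/mol apart, the estimate too high; on the mean the card errs by 0.5 kcal/mol, so this miss is the larger. At the saddle point, eight of ten of the card's reactions show H7-N2 at 1.31 Å to 1.33 Å; estimate 1.32 Å, calculation 1.31 Å; eight of ten of the card's reactions show H7-C7 at 1.39 Å to 1.41 Å; estimate 1.40 Å, calculation 1.40 Å.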